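When `CCN=[C:9]=[N:8]CC.[O:1]=[CH:4][OH:5]>>CC/N=[C:9](/[NH:8]CC)[O:1][CH:4]=[O:5]` reaches its transition state, where is H5, and where is O1?

The step drawn here, read from left to right, is an addition of a carboxylic acid to a carbodiimide over a ring of six, giving the O-acylisourea.

Partner A is `CCN=[C:9]=[N:8]CC`, which bears N8 and C9, and partner B is `[O:1]=[CH:4][OH:5]`, which bears O1, H5, C4 and O5.

Partner A is drawn with a central carbon, C9, double-bonded to two nitrogens, each of which carries an ethyl group. Partner B has C4 carrying one hydrogen, a doubly bonded O1 and O5, which holds H5. Reading the two sides against each other, two bonds form, N8-H5 and C9-O1, and one breaks, O5-H5. The drawing also alters three other bonds in the same step: C4-O5 rises to a double bond, while O1-C4 and N8-C9 each drop to a single bond. H5 thus travels from O5 to N8, and O1, the oxygen that was doubly bonded, ends up on C9. The other nitrogen keeps its ethyl group and its double bond to C9.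

Three questions are open. Does H5 cross before O1 reaches C9, or do the two move in concert? Does a single stage carry the whole change? Which partner gives electrons, and what does each pay to take on the shape of the saddle point?

At the optimised saddle point the calculation finds 1.12 Å for N8-H5 and 2.13 Å for C9-O1 and 1.43 Å for O5-H5 at the transition state. Those lengths take their meaning from the ends of the path. The path begins with O5-H5 measuring 1.01 Å at the reactant end of the path and ends with N8-H5 measuring 1.02 Å at the product end of the path and C9-O1 measuring 1.42 Å.

As a note on the terms, the charges are IAO charges and the bond orders are of Wiberg's kind, in the IAO basis, at B3LYP-D3(BJ)/def2-SVP. O5-H5 has made 68% of its change in bond order at the transition state, and N8-H5 has made 66% of its change in bond order. By contrast, C9-O1 has made 23% of its change in bond order. On the question of sequence, along the path C9-O1 lags behind N8-H5, and along the path O5-H5 and N8-H5 change together. Around C4 and C9, the saddle point shows a C4-O5 bond order of 1.49 at the transition state, an O1-C4 bond order of 1.48 and an N8-C9 bond order of 1.48. The path runs in one stage, and the saddle point is central.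

Turning to the electrons, partner A has given up 0.28 e of charge at the transition state, and partner B has taken up 0.28 e of charge at the transition state. Of the two pairings of frontier orbitals, the gap from the HOMO of partner B to the LUMO of partner A at B3LYP-D3(BJ)/def2-SVP, 8.8 eV, is larger than the gap from the HOMO of partner A to the LUMO of partner B at B3LYP-D3(BJ)/def2-SVP, 6.6 eV.

Bending the partners has its price, and energies enter here: unless the sentence names something else, read every energy as electronic energy at ωB97M-V/def2-TZVP on geometries from B3LYP-D3(BJ)/def2-SVP in the gas phase and every barrier as measured from the separated molecules. The electronic distortion energy of partner B at B3LYP-D3(BJ)/def2-SVP in the gas phase, 50.2 kcal/mol, is larger than that of partner A, 13.1 kcal/mol. Against that cost stands an electronic interaction energy of -64.6 kcal/mol between the two distorted partners at the transition state at B3LYP-D3(BJ)/def2-SVP in the gas phase.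

How high is the climb in the end? The calculation gives a 5.1 kcal/mol barrier above the separated molecules, in electronic energy at ωB97M-V/def2-TZVP//B3LYP-D3(BJ)/def2-SVP in the gas phase. And where does the step finish? It closes with a reaction energy of -17.7 kcal/mol between the separate, relaxed molecules of the two sides, in electronic energy at ωB97M-V/def2-TZVP//B3LYP-D3(BJ)/def2-SVP in the gas phase.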